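`CC(C)/[CH:2]=[S+:6]/[O-:5].CC(=O)OCC[C:8]#[CH:9]>>CC(=O)OCC[C:8]1=[CH:9][C@H:2](C(C)C)[S:6][O:5]1`

`CC(C)/[CH:2]=[S+:6]/[O-:5].CCCC[C:8]#[CH:9]>>CCCC[C:8]1=[CH:9][C@@H:2](C(C)C)[S:6][O:5]1`

Each of the two reactions drawn here, read from left to right, is a 1,3-dipolar cycloaddition of a sulfine (a thiocarbonyl oxide) to an alkyne.

The single change between the two reactions lies in the alkyne: the acetoxymethyl member has an acetoxymethyl group where the propyl member has a propyl group. The alkyne of the acetoxymethyl member is a butynyl acetate, and that of the propyl member is a hexyne. Both are terminal alkynes, with a hydrogen on C9 and a methylene group on C8. The changed group is bonded to that methylene carbon, one carbon away from C8 and outside the set of reacting atoms.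

The sulfine is the same molecule in both members. C2 bears an isopropyl group and a hydrogen and is doubly bonded to S6, which is also bonded to O5; S6 has the formal positive charge and O5 the formal negative charge.

In both members, C2-C9 and O5-C8 form in the same step. C2-S6 drops to a single bond, C9-C8 drops to a double bond, and no bond breaks as drawn.

Each product has a five-membered ring of C2, S6, O5, C8 and C9. C2 retains the isopropyl group and is a stereocentre, while C8 retains the side chain that holds the changed group.

All barriers here are electronic energies from one level, B3LYP-D3(BJ)/def2-SVP; a barrier means, for both members, the height above the separated molecules; two barriers that lie 1.0 kcal/mol or less apart count as too close to call; no structure is optimised anew in the solvent model: the geometries are the gas-phase ones.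

The acetoxymethyl member's barrier stands at 7.0 kcal/mol and the propyl member's at 10.1 kcal/mol in the gas phase; between the two lies a gap of 3.1 kcal/mol, the acetoxymethyl member being the lower.

The acetoxymethyl member comes to a barrier of 8.4 kcal/mol in a conductor-like polarizable continuum model of toluene, the propyl member to one of 11.7 kcal/mol: the acetoxymethyl member has the lower one, by 3.3 kcal/mol.

The barriers move by +1.4 kcal/mol for the acetoxymethyl member and by +1.6 kcal/mol for the propyl member between the gas phase and the conductor-like model of toluene; the propyl member's barrier less the acetoxymethyl member's makes a gap of +3.1 kcal/mol before the change and of +3.3 kcal/mol after, a move of 0.2 kcal/mol.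

With 562 pairs of 457 reactions of this class counted, the same change of medium moves a barrier by 1.6 kcal/mol in the median and a pair's gap by 0.2 kcal/mol, sizes without sign; eight of ten gaps move by 0.5 kcal/mol or less; 276 of the pairs have a gap that is called in the gas phase: in the conductor-like model of toluene the order is kept in 243 of these, turned round in none and too close to call in 33; the count holds this pair too.

With a further pair of the class in view, the estimate of the gap in the conductor-like model of toluene is the gap in the gas phase, to within 0.5 kcal/mol in eight cases of ten; a single barrier is another matter: its median move, 1.6 kcal/mol, is at least twice the gap's, 0.2 kcal/mol; these numbers leave aside how near the continuum model comes to the truth.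

Worked on this pair: a move of 0.2 kcal/mol, within the 0.5 kcal/mol that eight of ten keep; the pair's order holds: the acetoxymethyl member has the lower barrier in the gas phase and in the conductor-like model of toluene.

How often such an estimate holds was counted on some computed cases of the class; for further cases it may hold less often.

Oxidised sulfur needs a larger basis than def2-SVP. With the geometries unchanged, a better level, ωB97M-V/def2-TZVP, gives gas-phase barriers of 19.9 kcal/mol for the acetoxymethyl member and 20.5 kcal/mol for the propyl member. By those values the two barriers are too close to rank. In toluene, by the same solvent shifts as above, they become 21.3 kcal/mol for the acetoxymethyl member and 22.1 kcal/mol for the propyl member, so there the two barriers are too close to rank.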